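Which number should I quote as the barrier of this step, when one saddle point seems to have so many?

Start with the drawing, `c1ccc(O/[CH:8]=[CH:5]/[O:1][CH2:3][C:2]#[CH:7])cc1>>c1ccc(O[C@@H:8]([CH:7]=[C:2]=[CH2:3])[CH:5]=[O:1])cc1`, and read what sits on the reacting atoms. C8 carries a phenoxy group and is double-bonded to C5. C5 carries O1, the oxygen that links this vinyl unit to the methylene carbon C3. C3 is attached to C2, and C2 is triple-bonded to the terminal carbon C7.

The step drawn here, read from left to right, is a propargyl Claisen-type [3,3]-sigmatropic rearrangement to an allene.

Comparing the two sides, C8-C7 forms and O1-C3 breaks. C5-O1 rises to a double bond, C8-C5 drops to a single bond, C3-C2 rises to a double bond and C2-C7 drops from a triple to a double bond. At the transition state the reacting atoms form a ring of six atoms.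

What might one foresee from these structures alone? The forecaster reasoned that the phenoxy oxygen should stabilise partial radical or cationic character at C8 and so ease the barrier. The forecaster expected a cost from the alkyne, since C7 would have to bend toward C8 from a linear arrangement. The forecaster concluded that the barrier would be set by the balance of these two effects. For the end of the step, a new carbonyl should be strongly favourable. The allene should give back part of that gain, and the phenoxy group would leave a conjugated vinyl position for a saturated carbon. The forecaster expected a clearly downhill step, though less so than a classic allyl case.

Now to your number, with one convention for everything that comes: energies are given in electronic energy at ωB97M-V/def2-TZVP//B3LYP-D3(BJ)/def2-SVP in the gas phase, unless something else is named, and a barrier is counted from the reactant at its lowest located minimum. The calculation gives a barrier in electronic energy above the reactant at its lowest located minimum at ωB97M-V/def2-TZVP//B3LYP-D3(BJ)/def2-SVP in the gas phase that comes to 29.6 kcal/mol. On the height of this saddle point, the blind forecast of 29.0 kcal/mol for the barrier in electronic energy above the reactant at its lowest located minimum at ωB97M-V/def2-TZVP//B3LYP-D3(BJ)/def2-SVP in the gas phase came out 0.6 kcal/mol too low, which counts as a hit.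

That figure is the bare rung of a ladder, and each further rung is another reading of the same saddle point. Zero-point energy is the next rung, with a barrier in electronic energy with zero-point energy above the reactant at its lowest located minimum at ωB97M-V/def2-TZVP//B3LYP-D3(BJ)/def2-SVP in the gas phase that comes to 27.6 kcal/mol. Enthalpy comes after it, in the form of a barrier in enthalpy above the reactant at its lowest located minimum at ωB97M-V/def2-TZVP//B3LYP-D3(BJ)/def2-SVP in the gas phase that comes to 27.3 kcal/mol.

The free energy of activation is the free-energy difference between the saddle point and the reactant, the quantity on which a rate constant depends. Its plainest form here is a barrier in free energy (harmonic, 1 atm) above the reactant at its lowest located minimum at ωB97M-V/def2-TZVP//B3LYP-D3(BJ)/def2-SVP in the gas phase that comes to 28.6 kcal/mol. Changing the standard state brings a barrier in free energy (harmonic, 1 M) above the reactant at its lowest located minimum at ωB97M-V/def2-TZVP//B3LYP-D3(BJ)/def2-SVP in the gas phase that comes to 28.6 kcal/mol. The treatment of the low modes is the remaining choice, which yields a barrier in free energy (low modes after Grimme, 1 atm) above the reactant at its lowest located minimum at ωB97M-V/def2-TZVP//B3LYP-D3(BJ)/def2-SVP in the gas phase that comes to 28.2 kcal/mol. Both choices made at once give a barrier in free energy (low modes after Grimme, 1 M) above the reactant at its lowest located minimum at ωB97M-V/def2-TZVP//B3LYP-D3(BJ)/def2-SVP in the gas phase that comes to 28.2 kcal/mol.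

The step leads to `C=C=C[C@@H](C=O)Oc1ccccc1`. The path closes with a -24.0 kcal/mol reaction energy in electronic energy between the minima at the two ends of the path at ωB97M-V/def2-TZVP//B3LYP-D3(BJ)/def2-SVP in the gas phase. The geometry method alone has a -25.0 kcal/mol reaction energy in electronic energy between the minima at the two ends of the path at B3LYP-D3(BJ)/def2-SVP in the gas phase. The relaxed molecules show a -24.5 kcal/mol reaction energy in electronic energy between the separate, relaxed molecules of the two sides at ωB97M-V/def2-TZVP//B3LYP-D3(BJ)/def2-SVP in the gas phase. The blind forecast of -12.0 kcal/mol for the reaction energy in electronic energy between the separate, relaxed molecules of the two sides at ωB97M-V/def2-TZVP//B3LYP-D3(BJ)/def2-SVP in the gas phase came out 12.5 kcal/mol too high.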